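`CCC[N:6]1[CH2:2][CH2:3][C:9]1=O`

I start with the drawing. A propyl group sits on N6. N6 is also bonded to C2 and to C9. C9 carries the carbonyl oxygen. C2 and C3 are methylene carbons, bonded to each other, and C3 is bonded to C9. I count the ring: N6, C2, C3, C9. That makes four atoms.

Now the other side of the arrow. I see the alkene `[CH2:2]=[CH2:3]` and the isocyanate `CCC[N:6]=[C:9]=O`. Two ring bonds must break: C3-C9 and C2-N6. C3-C2 rises to a double bond. N6-C9 rises to a double bond. The carbonyl oxygen stays on C9.

As drawn, from left to right, this step is a [2+2] cycloreversion of a beta-lactam to an alkene and an isocyanate.

I pin down the geometries next. The saddle point and the minima on both sides were optimised at B3LYP-D3(BJ)/def2-SVP. Both PBE0-D3(BJ)/def2-TZVP and ωB97X-D/6-311+G(d,p) are single points on those geometries. So I have three levels and one set of structures. What does each single-point level do to the barrier? How high is the barrier at each level? What is the reaction energy at each one?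

Before any number I fix the convention: energies are given in electronic energy at B3LYP-D3(BJ)/def2-SVP in the gas phase, unless something else is named, and a barrier is counted from the reactant at its lowest located minimum.

I take the shifts one at a time. Set against B3LYP-D3(BJ)/def2-SVP, PBE0-D3(BJ)/def2-TZVP//B3LYP-D3(BJ)/def2-SVP raises the barrier, counted from the reactant at its lowest located minimum, by 1.8 kcal/mol, both in electronic energy in the gas phase. Now the other single-point level. Set against B3LYP-D3(BJ)/def2-SVP, ωB97X-D/6-311+G(d,p)//B3LYP-D3(BJ)/def2-SVP raises the barrier, counted from the reactant at its lowest located minimum, by 4.3 kcal/mol, both in electronic energy in the gas phase.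

That settles the shifts. Now I want the barriers themselves, with the levels in the same order. Keeping the structures of the saddle point and of the minima on both sides as B3LYP-D3(BJ)/def2-SVP gave them, the barrier in electronic energy above the reactant at its lowest located minimum in the gas phase is 59.3 kcal/mol at B3LYP-D3(BJ)/def2-SVP, 61.1 kcal/mol at PBE0-D3(BJ)/def2-TZVP and 63.6 kcal/mol at ωB97X-D/6-311+G(d,p).

I turn to the reaction energy, and I keep the same order of levels. I start with a reaction energy in electronic energy between the separate, relaxed molecules of the two sides at B3LYP-D3(BJ)/def2-SVP in the gas phase that comes to 19.1 kcal/mol. Next I write down a reaction energy in electronic energy between the separate, relaxed molecules of the two sides at PBE0-D3(BJ)/def2-TZVP//B3LYP-D3(BJ)/def2-SVP in the gas phase that comes to 22.9 kcal/mol. I finish with a reaction energy in electronic energy between the separate, relaxed molecules of the two sides at ωB97X-D/6-311+G(d,p)//B3LYP-D3(BJ)/def2-SVP in the gas phase that comes to 20.9 kcal/mol.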